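Student: My notes give several numbers for one barrier, so what exactly is meant by "the barrier" of this step?

Tutor: Start with the bonds in `[CH2:4]=[CH:10][O-:5].C[N:8](C)/[CH:3]=[CH:2]/[CH:7]=O>>C[N:8](C)[C@@H:3]([CH2:4][CH:10]=[O:5])/[CH:2]=[CH:7]/[O-]`. C4-C3 is the one new bond: the methylene end of the enolate, C4, joins C3, the carbon that bears the dimethylamino group. No bond breaks as drawn. In the enolate, C4-C10 drops to a single bond and C10-O5 rises to a double bond. In the other partner, C3-C2 drops to a single bond, C2-C7 rises to a double bond and the bond from C7 to its oxygen drops to a single bond. The formal negative charge starts on O5 and ends on the oxygen attached to C7. As drawn, from left to right, this step is a Michael addition of an enolate or phenolate through carbon.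

Two questions are open now. How high is the saddle point between these structures, and how does that number change when the method or the surrounding continuum changes?

Any answer needs a convention. Here is ours: unless something else is named, an energy here is an electronic energy at ωB97M-V/def2-TZVP on geometries from B3LYP-D3(BJ)/ma-def2-SVP (with p functions on hydrogen) in a conductor-like polarizable continuum model of dimethyl sulfoxide, and a barrier is counted from the separated molecules; the geometries were optimised in that medium too. On that footing, the calculation gives a barrier in electronic energy above the separated molecules at ωB97M-V/def2-TZVP//B3LYP-D3(BJ)/ma-def2-SVP (with p functions on hydrogen) in a conductor-like polarizable continuum model of dimethyl sulfoxide that comes to 13.2 kcal/mol.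

Now keep the structures as they are and change the method alone. With the saddle point and the minima on both sides kept as optimised at B3LYP-D3(BJ)/ma-def2-SVP (with p functions on hydrogen), the barrier in electronic energy above the separated molecules in a conductor-like polarizable continuum model of dimethyl sulfoxide comes to 11.4 kcal/mol at B3LYP-D3(BJ)/ma-def2-SVP (with p functions on hydrogen), 12.7 kcal/mol at B3LYP-D3(BJ)/def2-TZVP, 10.5 kcal/mol at PBE0-D3(BJ)/def2-TZVP, 13.8 kcal/mol at ωB97X-D/def2-TZVP and 13.2 kcal/mol at ωB97M-V/def2-TZVP. Each of those numbers belongs to one and the same saddle point.

The surroundings come next, again on fixed geometries. Here, going from the gas phase to a conductor-like polarizable continuum model of dichloromethane at B3LYP-D3(BJ)/ma-def2-SVP (with p functions on hydrogen), both on the geometries optimised in a conductor-like polarizable continuum model of dimethyl sulfoxide, in electronic energy, raises the barrier, counted from the separated molecules, by 17.5 kcal/mol. For the second continuum, going from the gas phase to a conductor-like polarizable continuum model of dimethyl sulfoxide at B3LYP-D3(BJ)/ma-def2-SVP (with p functions on hydrogen), both on the geometries optimised in a conductor-like polarizable continuum model of dimethyl sulfoxide, in electronic energy, raises the barrier, counted from the separated molecules, by 19.4 kcal/mol. For the third, going from the gas phase to a conductor-like polarizable continuum model of water at B3LYP-D3(BJ)/ma-def2-SVP (with p functions on hydrogen), both on the geometries optimised in a conductor-like polarizable continuum model of dimethyl sulfoxide, in electronic energy, raises the barrier, counted from the separated molecules, by 19.5 kcal/mol.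

That leaves the question of where the step leads. The step has a 6.5 kcal/mol reaction energy in electronic energy between the minima at the two ends of the path at B3LYP-D3(BJ)/ma-def2-SVP (with p functions on hydrogen) in a conductor-like polarizable continuum model of dimethyl sulfoxide. It shows a 3.3 kcal/mol reaction energy in electronic energy between the minima at the two ends of the path at ωB97M-V/def2-TZVP//B3LYP-D3(BJ)/ma-def2-SVP (with p functions on hydrogen) in a conductor-like polarizable continuum model of dimethyl sulfoxide.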